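The forecaster's first thought on seeing `Cl[C:6]#[N+:2][N-:1]c1ccccc1.CS[C:5]#[C:7]C>>CS[c:5]1[c:6](Cl)[n:2][n:1](-c2ccccc2)[c:7]1C` is that N1 should be the nucleophilic terminus and that C6 should be the electrophilic one. As drawn, from left to right, this step is a 1,3-dipolar cycloaddition of a nitrile imine to an alkyne. Partner A is `Cl[C:6]#[N+:2][N-:1]c1ccccc1`, which bears N1, N2 and C6, and partner B is `C[C:7]#[C:5]SC`, which bears C5 and C7.

Let us read the drawing slowly. In partner A the chlorine stands on C6 and the phenyl ring on N1. In partner B the methylthio group stands on C5 and the methyl group on C7. Two bonds form, C6-C5 and N1-C7, and they close a ring of five atoms in the product.

Now we follow the forecaster along the board. The forecaster mistakenly reasoned that the sulfur lone pair would raise the occupied-orbital density on C5, though such a donor raises it chiefly on the far carbon, C7. It reasoned that C5 would then pair with the chlorinated carbon C6. The forecaster mistook C7, which the sulfur makes the nucleophilic end, for the strongest electrophilic carbon of the alkyne, and it expected N1 to be the strongest nucleophilic terminus. The forecaster concluded that N1-C7 should be the more advanced bond at the transition state, so that N1-C7 would be the shorter of the two and C6-C5 the longer.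

For the height of the barrier, the forecaster reasoned that an alkyne would be a less reactive partner than an alkene. It assumed that the chlorine would withdraw from C6. The forecaster argued that bringing two molecules together would add an entropic cost in free energy. From these points the forecaster inferred a value for the barrier.

One question remains on the board: where along the path should the transition state lie? The forecaster expected a strongly exergonic step because two pi bonds would become two sigma bonds. It reasoned that such a step would have an early transition state, with both forming bonds still long relative to their final lengths.

We leave these expectations on the left of the board and turn to the calculation. Energies need a convention, and ours is this: unless something else is named, an energy here is a free energy (harmonic, 1 M) at ωB97M-V/def2-TZVP on geometries from B3LYP-D3(BJ)/def2-SVP in the gas phase, and a barrier is counted from the separated molecules. How high is the step, then? The calculation arrives at a 17.3 kcal/mol barrier in free energy (harmonic, 1 M) above the separated molecules at ωB97M-V/def2-TZVP//B3LYP-D3(BJ)/def2-SVP in the gas phase. The blind forecast of 17.0 kcal/mol for the barrier in free energy (harmonic, 1 M) above the separated molecules at ωB97M-V/def2-TZVP//B3LYP-D3(BJ)/def2-SVP in the gas phase lies 0.3 kcal/mol under the calculated value and counts as a hit. For the step from end to end we write down a -96.6 kcal/mol reaction energy in free energy (harmonic, 1 M) between the separate, relaxed molecules of the two sides at ωB97M-V/def2-TZVP//B3LYP-D3(BJ)/def2-SVP in the gas phase.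

Let us draw the saddle point itself, one new bond at a time. The optimised structure has C6-C5 measuring 2.37 Å at the transition state. The forecast of 2.40 Å for C6-C5 is 0.03 Å longer than the calculated value and counts as a hit. The other new bond is N1-C7 measuring 2.56 Å. The forecast of 2.20 Å for N1-C7 is 0.36 Å shorter than the calculated value. The forecast that N1-C7 would be the shorter of the two new bonds does not hold. For scale we set beside these C6-C5 measuring 1.43 Å at the product end of the path and N1-C7 measuring 1.37 Å.

What does it cost each molecule to take up this shape? Here the electronic distortion energy of partner A at B3LYP-D3(BJ)/def2-SVP in the gas phase, 7.1 kcal/mol, is larger than that of partner B, 5.6 kcal/mol. In the opposite column we enter an electronic interaction energy of -11.5 kcal/mol between the two distorted partners at the transition state at B3LYP-D3(BJ)/def2-SVP in the gas phase.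

Next we sketch the frontier orbitals, one partner at a time. Partner A has the HOMO of partner A at -6.1 eV at B3LYP-D3(BJ)/def2-SVP and the LUMO of partner A at -2.4 eV at B3LYP-D3(BJ)/def2-SVP. Partner B has the HOMO of partner B at -5.8 eV at B3LYP-D3(BJ)/def2-SVP and the LUMO of partner B at 0.2 eV at B3LYP-D3(BJ)/def2-SVP. Pairing these across the two molecules, the gap from the HOMO of partner A to the LUMO of partner B at B3LYP-D3(BJ)/def2-SVP, 6.3 eV, is larger than the gap from the HOMO of partner B to the LUMO of partner A at B3LYP-D3(BJ)/def2-SVP, 3.4 eV.

That leaves the question of how far the bonds have come, and for that we fix our terms: by bond order is meant the Wiberg bond order in the IAO basis, by charge the IAO charge, at B3LYP-D3(BJ)/def2-SVP. At the saddle point we write C6-C5 with a bond order of 0.19 at the transition state and N1-C7 with a bond order of 0.14. Among the bonds inside the partners we note N2-N1 with a bond order of 1.42, C6-N2 with a bond order of 2.01 and C5-C7 with a bond order of 2.52. The forming bonds carry a synchronicity of 0.84 at the transition state. Measured along the way to the product, C6-C5 has covered 15% of the way to its product bond order at the transition state, and N1-C7 has covered 11% of the way to its product bond order. On average the two forming bonds stand at 13% of their change in bond order. The blind forecast that the transition state would be early holds: this is an early transition state.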